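What exactly changes, atom by atom, when this carbene meets this alkyne?

Start with what sits on and next to the reacting atoms. In `[Cl:9][C:4][Cl:5]`, the carbene carbon C4 carries the two chlorines Cl5 and Cl9 and nothing else. In `CC[C:8]#[C:3]C(C)=O`, a triple bond joins C8 and C3. C8 bears an ethyl group, and C3 bears an acetyl group, whose carbonyl carbon is bonded directly to C3. The product side is one molecule, `CC[C:8]1=[C:3](C(C)=O)[C@@:4]1([Cl:9])[Cl:5]`.

As drawn, from left to right, this step is an addition of a singlet carbene to an alkyne (a cyclopropene forms).

Now read the two sides against each other. Every atom of both reactants stands in the product. Two bonds are new on the product side, C4-C8 and C4-C3, and both start from the carbene carbon. Between them they close a three-membered ring of C3, C4 and C8. The link between C8 and C3 is drawn triple on the left and double on the right, and it forms the ring edge opposite C4. No bond breaks as drawn. C4 has two bonds on the left and four on the right, two to its chlorines and two to the ring carbons.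

The comparison is of electronic energies in the gas phase; one set of geometries, optimised at B3LYP-D3(BJ)/def2-SVP, serves both levels; each reaction energy is taken between the separate, relaxed molecules of the two sides.

This step's reaction energy reads -73.4 kcal/mol at B3LYP-D3(BJ)/def2-SVP and -65.1 kcal/mol at B3LYP-D3(BJ)/def2-TZVP: the reaction energy shifts by +8.3 kcal/mol.

Among the 239 steps counted for this class, the shift has its median at +8.1 kcal/mol; +6.8 kcal/mol to +9.2 kcal/mol holds eight of ten; among those counted, this step lies inside that span.

On a further step of the class, add 8.1 kcal/mol to the value at B3LYP-D3(BJ)/def2-SVP, and the result estimates its reaction energy at B3LYP-D3(BJ)/def2-TZVP, usually to within 1.3 kcal/mol (how far the span above reaches from its median); it is the shift's spread that the margin measures: how near either level comes to the true value is another matter.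

Worked on this step, -73.4 kcal/mol plus 8.1 kcal/mol makes -65.3 kcal/mol; the value computed at B3LYP-D3(BJ)/def2-TZVP is -65.1 kcal/mol; the difference, 0.2 kcal/mol, is inside the margin.

How often such an estimate holds was counted on some computed cases of the class; for further cases it may hold less often.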